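Start with the bonds that have to be made and broken in `C[C:6](=[CH2:9])[C:2](C)=[CH2:8].c1coc([C:3](c2ccco2)=[S:5])c1>>C[C:6]1=[C:2](C)[CH2:8][S:5][C:3](c2ccco2)(c2ccco2)[CH2:9]1`. C9-C3 forms and C8-S5 forms. No bond is cut outright: C3-S5 drops to a single bond, C9-C6 and C2-C8 drop to single bonds, and C6-C2 rises to a double bond.

Now, what do we vary? Keep the diene `[CH2:9]=[C:6](C)[C:2](=[CH2:8])C` untouched and look at its partner. In `c1coc([C:3](c2ccco2)=[S:5])c1` you see two 2-furyl groups on C3, and in `C1CC1[C:3](C1CC1)=[S:5]` you see two cyclopropyl groups on C3. Where does that change stand relative to the reacting atoms? Directly on one of them: C3 gains the new bond to C9.

You have three questions to carry along. What happens to the barrier? How does C9-C3, the new bond at the varied atom, respond at the transition state? And what about C8-S5, whose sulfur is attached to C3?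

Before any number, one word on the energies: the setting, unless another is named: electronic energy, ωB97M-V/def2-TZVP//B3LYP-D3(BJ)/def2-SVP, the gas phase, with a barrier measured from the separated molecules. What does the barrier do when you swap the groups? The calculation tells you that going from the cyclopropyl member to the 2-furyl member lowers the barrier in electronic energy above the separated molecules at ωB97M-V/def2-TZVP//B3LYP-D3(BJ)/def2-SVP in the gas phase by 3.7 kcal/mol, from 15.8 kcal/mol to 12.1 kcal/mol.

Turn to the transition states, and take one yardstick along: by bond order is meant the Wiberg bond order in the IAO basis, at B3LYP-D3(BJ)/def2-SVP. The group stands on C3. The bond to ask about is C9-C3, then. How long is it in each member? In the optimised structures, C9-C3 at the transition state of the cyclopropyl member, 2.22 Å, is shorter than that bond at the transition state of the 2-furyl member, 2.49 Å. And how far has it come? The share of its change in bond order that C9-C3 has made at the transition state of the 2-furyl member, 25%, is smaller than that at the transition state of the cyclopropyl member, 38%.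

Now take C8-S5, the bond at the sulfur, and ask the same two things. C8-S5 at the transition state of the 2-furyl member, 2.20 Å, is shorter than that bond at the transition state of the cyclopropyl member, 2.51 Å. The share of its change in bond order that C8-S5 has made at the transition state of the 2-furyl member, 56%, is larger than that at the transition state of the cyclopropyl member, 35%.

Which of the two new bonds has come further inside each member? At the transition state of the 2-furyl member, C8-S5 is further along than C9-C3, while at the transition state of the cyclopropyl member, C9-C3 and C8-S5 are about equally far along. Where on the path does each saddle point stand? The transition state of the 2-furyl member is central, and the transition state of the cyclopropyl member is early.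

Where does the step end? In the calculation, the reaction energy in electronic energy between the separate, relaxed molecules of the two sides at ωB97M-V/def2-TZVP//B3LYP-D3(BJ)/def2-SVP in the gas phase for the cyclopropyl member, -31.5 kcal/mol, is higher than that for the 2-furyl member, -34.2 kcal/mol.

Does the C9-C3 distance at the transition state go along with the barrier here?

In this pair the lower barrier in electronic energy above the separated molecules at ωB97M-V/def2-TZVP//B3LYP-D3(BJ)/def2-SVP in the gas phase goes with the longer C9-C3 distance at the transition state.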